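Look first at the drawn reactant, `C1COCO1`, and see what sits where. It is a five-membered ring with two oxygens and three methylene carbons. With labels it reads `C1OC[CH2:9][O:8]1`. C9 carries H9a and H9b, it is bonded to the ring oxygen O8, and its other ring neighbour is a methylene carbon. What has to happen? C9-H9a breaks, C9-H9b breaks, and H9a-H9b forms, so both hydrogens leave one carbon as `[H][H]`. The ring that remains is drawn as `[C-:9]1=[O+:8]COC1`, with a formal negative charge on C9 and a formal positive charge on O8. At the transition state C9, H9a and H9b make up a three-membered ring, and O8 stands outside it.

What would you expect from the structures alone? A forecaster who saw no number reasoned that the two hydrogens would leave unevenly. It reasoned that one hydrogen should lean toward the other, so that C9-H9b would stretch before H9a-H9b bonding develops. The forecaster pictured a path that would run in two stages over one saddle, with the stretch coming first and the release of the hydrogen pair coming second. The forecaster thought that trading two carbon-hydrogen bonds for one bond between hydrogens would be costly, so the saddle should lie late. It reasoned that the barrier would be very large because help from the oxygen lone pair would be only partly developed at the saddle.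

Now walk the path from the reactant end. Two conventions before any number. On the energies: unless something else is named, an energy here is an electronic energy at B3LYP-D3(BJ)/def2-SVP in the gas phase, and a barrier is counted from the minimum at the reactant end of the path. On the bonding measures: the bond orders are of Wiberg's kind, in the IAO basis and the charges are IAO charges.

Where do the three atoms stand on the way up? Keep your eye on the two distances from C9 and on the gap between the hydrogens: at 26% of the stretch of the path in which the bonds change the electronic energy at B3LYP-D3(BJ)/def2-SVP in the gas phase is 80.2 kcal/mol above the minimum at the reactant end of the path, with H9a-H9b at 1.11 Å (bond order 0.18), C9-H9a at 1.65 Å (0.66), C9-H9b at 1.15 Å (0.75).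

Where is the top? In the computed path the transition state comes at 39% of the stretch of the path in which the bonds change. The climb to it is a barrier in electronic energy above the minimum at the reactant end of the path at B3LYP-D3(BJ)/def2-SVP in the gas phase that comes to 83.9 kcal/mol. A single-point energy on the same geometry yields a barrier in electronic energy above the minimum at the reactant end of the path at ωB97M-V/def2-TZVP//B3LYP-D3(BJ)/def2-SVP in the gas phase that comes to 87.5 kcal/mol. As for the height, the blind forecast of 88.0 kcal/mol for the barrier in electronic energy above the minimum at the reactant end of the path at B3LYP-D3(BJ)/def2-SVP in the gas phase lies 4.1 kcal/mol over the calculated value.

Next, look past the saddle at the same three distances and at their bond orders. There, at 52% of the stretch of the path in which the bonds change the electronic energy at B3LYP-D3(BJ)/def2-SVP in the gas phase is 82.3 kcal/mol above the minimum at the reactant end of the path, with H9a-H9b at 0.86 Å (bond order 0.58), C9-H9a at 1.95 Å (0.32), C9-H9b at 1.39 Å (0.38).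

How do the bonds share the work? Each has its own midpoint. For the bond between the hydrogens, H9a-H9b reaches half of its change at 46% of the stretch of the path in which the bonds change. On the carbon side, C9-H9a reaches half of its change at 40% of that stretch, and C9-H9b reaches half of its change at 45% of that stretch. At the top itself, at the transition state, C9-H9b and H9a-H9b are about equally far along.

That leaves three things to settle. The sequence: the blind forecast that C9-H9b would change before H9a-H9b along the path stays open: the calculation does not settle it. On the place of the saddle, the forecast that the transition state would be late does not hold: judged by how far the bond changes have come, the transition state is central. The forecast that the path would run in two stages does not hold: the path has a single stage.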